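A: Start with what is drawn in `CO[C:7]1=[C:9](c2ccncc2)[CH2:4][N:8]=[N:6][CH2:3]1`. The methoxy group sits on C7 and the pyridyl ring on C9, and these two carbons carry the ring double bond. C3 and C4 are methylene ends beside them. C3 is bonded to C7 and N6, C4 is bonded to C9 and N8, and the two nitrogens are double-bonded to each other, which closes a six-membered ring.

B: Where does that ring go?

A: It goes as `CO[C:7]1=[C:9](c2ccncc2)[CH2:4][N:8]=[N:6][CH2:3]1>>CO[C:7]([C:9](c1ccncc1)=[CH2:4])=[CH2:3].[N:8]#[N:6]`.

A: The step drawn here, read from left to right, is a retro-Diels-Alder loss of dinitrogen from a 3,6-dihydropyridazine to a diene.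

B: Which bonds change?

A: C3-N6 and C4-N8 break. C4-C9 and C7-C3 each rise to a double bond, C9-C7 drops to a single bond, and N6-N8 ends as the triple bond of dinitrogen.

B: What would one expect from the structures alone?

A: The forecaster reasoned that the strong triple bond of dinitrogen would make the step easy. It reasoned that the conjugated diene should help too, with the methoxy and pyridyl groups delocalizing into the new double bonds. The forecaster reasoned that the two carbon-nitrogen bonds and the carbon-carbon pi bond would be more than repaid by the nitrogen triple bond and the two new pi bonds.

B: How high is the climb?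

A: Barriers are counted from the reactant at its lowest located minimum; unless something else is named they are given in electronic energy, in the gas phase, at ωB97M-V/def2-TZVP//B3LYP-D3(BJ)/def2-SVP. The calculation finds a barrier in electronic energy above the reactant at its lowest located minimum at ωB97M-V/def2-TZVP//B3LYP-D3(BJ)/def2-SVP in the gas phase that comes to 12.6 kcal/mol.

B: And the forecast of that height?

A: The blind forecast of 24.0 kcal/mol for the barrier in electronic energy above the reactant at its lowest located minimum at ωB97M-V/def2-TZVP//B3LYP-D3(BJ)/def2-SVP in the gas phase lies 11.4 kcal/mol over the calculated value.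

B: Now the other kinds of energy, starting from that bare number.

A: Zero-point energy brings a barrier in electronic energy with zero-point energy above the reactant at its lowest located minimum at ωB97M-V/def2-TZVP//B3LYP-D3(BJ)/def2-SVP in the gas phase that comes to 10.8 kcal/mol. Enthalpy comes next, as a barrier in enthalpy above the reactant at its lowest located minimum at ωB97M-V/def2-TZVP//B3LYP-D3(BJ)/def2-SVP in the gas phase that comes to 10.8 kcal/mol. The harmonic treatment yields a barrier in free energy (harmonic, 1 atm) above the reactant at its lowest located minimum at ωB97M-V/def2-TZVP//B3LYP-D3(BJ)/def2-SVP in the gas phase that comes to 11.2 kcal/mol. Treating the low modes after Grimme yields a barrier in free energy (low modes after Grimme, 1 atm) above the reactant at its lowest located minimum at ωB97M-V/def2-TZVP//B3LYP-D3(BJ)/def2-SVP in the gas phase that comes to 11.0 kcal/mol.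

B: What is a standard state here?

A: The standard state of a dissolved species is the reference concentration to which its free energy is referred. On that footing the harmonic treatment gives a barrier in free energy (harmonic, 1 M) above the reactant at its lowest located minimum at ωB97M-V/def2-TZVP//B3LYP-D3(BJ)/def2-SVP in the gas phase that comes to 11.2 kcal/mol. The low-mode treatment gives a barrier in free energy (low modes after Grimme, 1 M) above the reactant at its lowest located minimum at ωB97M-V/def2-TZVP//B3LYP-D3(BJ)/def2-SVP in the gas phase that comes to 11.0 kcal/mol.

B: And the same geometries at other levels?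

A: With the saddle point and the minima on both sides kept as optimised at B3LYP-D3(BJ)/def2-SVP, the barrier in electronic energy above the reactant at its lowest located minimum in the gas phase comes to 10.0 kcal/mol at B3LYP-D3(BJ)/def2-SVP, 9.3 kcal/mol at B3LYP-D3(BJ)/6-31G(d), 12.3 kcal/mol at PBE0-D3(BJ)/def2-TZVP, 15.5 kcal/mol at ωB97X-D/def2-SVP and 12.6 kcal/mol at ωB97M-V/def2-TZVP.

B: Taken one shift at a time?

A: Going from B3LYP-D3(BJ)/def2-SVP to B3LYP-D3(BJ)/6-31G(d)//B3LYP-D3(BJ)/def2-SVP, in electronic energy in the gas phase, moves the barrier, counted from the reactant at its lowest located minimum, by 0.7 kcal/mol, which counts as about the same. Next, going from B3LYP-D3(BJ)/def2-SVP to PBE0-D3(BJ)/def2-TZVP//B3LYP-D3(BJ)/def2-SVP, in electronic energy in the gas phase, raises the barrier, counted from the reactant at its lowest located minimum, by 2.3 kcal/mol. Then, going from B3LYP-D3(BJ)/def2-SVP to ωB97X-D/def2-SVP//B3LYP-D3(BJ)/def2-SVP, in electronic energy in the gas phase, raises the barrier, counted from the reactant at its lowest located minimum, by 5.4 kcal/mol.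

B: Where does the step lead?

A: The step has a reaction energy of -41.7 kcal/mol in electronic energy between the minima at the two ends of the path at ωB97M-V/def2-TZVP//B3LYP-D3(BJ)/def2-SVP in the gas phase. The path also carries a reaction energy of -35.8 kcal/mol in electronic energy between the minima at the two ends of the path at B3LYP-D3(BJ)/def2-SVP in the gas phase. The calculation also records a reaction energy of -40.3 kcal/mol in electronic energy between the separate, relaxed molecules of the two sides at ωB97M-V/def2-TZVP//B3LYP-D3(BJ)/def2-SVP in the gas phase.

B: And the forecast for that end of the step?

A: The blind forecast of -48.0 kcal/mol for the reaction energy in electronic energy between the separate, relaxed molecules of the two sides at ωB97M-V/def2-TZVP//B3LYP-D3(BJ)/def2-SVP in the gas phase lies 7.7 kcal/mol under the calculated value.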